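The forecaster could see the drawn structures and the list of bonds that change; it could see no number of the calculation. The reaction as drawn is `C[C@H](c1ccc(-c2ccccc2)cc1)[N@@H+:11](Cc1cc2ccccc2[nH]1)[C@@:8](Oc1ccccc1)(OC(C)(C)C)[O-:2].[nH:4]1[c:7](=[O:3])cccc1>>[C@@H](C)(c1ccc(cc1)-c1ccccc1)[N:11]([C@@:8]([OH:2])(Oc1ccccc1)OC(C)(C)C)Cc1[nH]c2c(c1)cccc2.[OH:3][c:7]1[n:4]cccc1`. The drawing shows a proton relay via 2-pyridone that turns a zwitterionic tetrahedral adduct into the neutral form.

Which bonds change? In the substrate, N11 bears H11 and a formal positive charge, and O2 on C8 bears a formal negative charge. In the pyridone, N4 bears H4 and C7 bears O3. Two bonds form, O2-H4 and H11-O3, and two break, N11-H11 and N4-H4.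

How high should the barrier be? The forecaster reasoned that the separated charges placed the substrate very high in energy. It expected neutralising them to be strongly downhill. The forecaster judged O2 a far stronger base than the pyridone's O3. N11 was thought to be a good acid. The forecaster expected both transfers to be favourable and the cyclic arrangement to need little reorganisation. From these points the forecaster guessed a figure for the barrier.

Where should the two protons sit at the saddle point? The forecaster reasoned that O2 would supply the driving force. It expected H4 to move first, leaving N4 for O2. It thought O3 would become basic enough to pull H11 from N11 only as the ring gained pyridonate character. At the transition state, N4-H4 should be stretched beyond its normal length. H11 should sit closer to N11, with H11-O3 a short contact.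

What does the calculation say on the barrier? OrbMol v2 (a neural network potential) supplied both energies and geometries. Gas-phase free energy (Grimme's treatment of low modes, 298 K, 1 atm) is meant, measured from the minimum on the reactant side; at the start of the path the molecules form one complex. The calculation yields a barrier of 5.0 kcal/mol. The blind guess of 3.0 kcal/mol for the barrier proved 2.0 kcal/mol too low. For the step as drawn there is a reaction energy that comes to 3.4 kcal/mol between the minima at either end, with the products still together as one complex. At this level and between these minima the step is uphill, so the guess that it would be strongly downhill did not hold. Only one starting arrangement and conformer of the partners was followed.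

Where do the hydrogens sit at the saddle point? On the substrate's nitrogen the optimised structures have N11-H11 of length 1.04 Å at the path's reactant end, then N11-H11 measuring 1.21 Å at the saddle point. On its oxygen stand O2-H4 measuring 1.05 Å at the saddle and O2-H4 measuring 1.00 Å at the end of the path.

What do the bond orders add? The bond orders are Wiberg values, by GFN2-xTB. On the substrate's side come a bond order of 0.67 for O2-H4 at the saddle and a bond order of 0.53 for N11-H11. On the pyridone's side stand a bond order of 0.35 for H11-O3 and a bond order of 0.19 for N4-H4. For the carbon-oxygen bonds there are a bond order of 1.09 for C8-O2 and a bond order of 1.30 for O3-C7.

What remains is the pair of lengths on the pyridone's side. Around N4 the calculation places N4-H4 measuring 1.04 Å at the path's start and N4-H4 measuring 1.54 Å in the transition structure. The guess of 1.30 Å for N4-H4 ended up 0.24 Å too short. At O3 come H11-O3 measuring 1.30 Å in the transition structure and H11-O3 measuring 1.00 Å at the end of the path. The blind guess of 1.48 Å for H11-O3 in the transition state lay 0.18 Å too long. The potential was built to copy ωB97M-V/def2-TZVPD. A fit to DFT on similar steps lowered the energy of the saddle point by three tenths of a kcal/mol.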